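Notes to self on one azide and alkyne pair, differing in one group. The first member as drawn: `CS(=O)(=O)[N:9]=[N+:3]=[N-:4].c1cc([C:6]#[CH:7])co1>>CS(=O)(=O)[n:9]1[n:3][n:4][cH:7][c:6]1-c1ccoc1`. The methylsulfonyl group sits directly on N9, and N9 is a reacting atom: N9-C6 forms. At the far end of the azide, N4-C7 forms. The furan ring sits on C6, and C7 carries a hydrogen. In the drawn product, N9, N3, N4, C7 and C6 make a five-membered ring, so the two new bonds close the ring. The second member keeps the same alkyne, `C#Cc1ccoc1`, and puts a 3-chlorophenyl group on N9: `Clc1cccc([N:9]=[N+:3]=[N-:4])c1.c1cc([C:6]#[CH:7])co1>>Clc1cccc(-[n:9]2[n:3][n:4][cH:7][c:6]2-c2ccoc2)c1`. The change therefore stands right on an atom that gains a bond.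

From the structures one would expect the sulfonyl group to draw electron density out of the azide and pull down its empty orbital. That should narrow the gap to the filled orbital of the alkyne, and the barrier should come down noticeably with it. The forecaster reasoned that the 3-chlorophenyl ring would withdraw mildly from the meta position and that conjugation with the azide would be partly lost as the azide distorted. It expected the sulfonyl azide to pay no such penalty. The forecaster concluded that the methylsulfonyl member would have the lower barrier, and it also guessed a size for the gap.

Energies are given in electronic energy at ωB97M-V/def2-TZVP//B3LYP-D3(BJ)/def2-SVP in the gas phase and a barrier is counted from the separated molecules, unless something else is named. The blind forecast that the methylsulfonyl member would have the lower barrier does not hold: the barrier in electronic energy above the separated molecules at ωB97M-V/def2-TZVP//B3LYP-D3(BJ)/def2-SVP in the gas phase for the 3-chlorophenyl member, 18.7 kcal/mol, is lower than that for the methylsulfonyl member, 20.8 kcal/mol. On the size of the gap, the blind forecast of 3.0 kcal/mol for the gap by which the methylsulfonyl member would lie below the other, both barriers taken in electronic energy above the separated molecules at ωB97M-V/def2-TZVP//B3LYP-D3(BJ)/def2-SVP in the gas phase, came out 5.1 kcal/mol too large. Side by side, the barrier in electronic energy above the separated molecules at ωB97M-V/def2-TZVP//B3LYP-D3(BJ)/def2-SVP in the gas phase of the 3-chlorophenyl member lies 2.1 kcal/mol below that of the methylsulfonyl member.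

Now the two transition states. The charges are IAO charges and the bond orders are of Wiberg's kind, in the IAO basis, at B3LYP-D3(BJ)/def2-SVP. The varied group stands on N9, so that atom comes up next. At N9, the charge on N9 at the transition state of the 3-chlorophenyl member, -0.19 e, is more positive than that at the transition state of the methylsulfonyl member, -0.48 e. At the terminal nitrogen of the azide, the calculation has N4 with a charge of -0.11 e at the transition state of the methylsulfonyl member, beside N4 with a charge of -0.13 e at the transition state of the 3-chlorophenyl member. The alkyne carbon bearing the furan ring is the partner of N9, and here the methylsulfonyl member shows C6 with a charge of 0.02 e at the transition state of the methylsulfonyl member, beside C6 with a charge of 0.00 e at the transition state of the 3-chlorophenyl member. As for position on the path, the transition state is early in both members. Across the reacting atoms, the two members are about the same in the mean share of their change in bond order that the two forming bonds have made, the charge on C7 and the synchronicity, all at the transition state.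

The step ends at `CS(=O)(=O)n1nncc1-c1ccoc1` in one member and `Clc1cccc(-n2nncc2-c2ccoc2)c1` in the other, and the reaction energy in electronic energy between the separate, relaxed molecules of the two sides at ωB97M-V/def2-TZVP//B3LYP-D3(BJ)/def2-SVP in the gas phase for the 3-chlorophenyl member, -70.8 kcal/mol, is lower than that for the methylsulfonyl member, -64.0 kcal/mol.

Last, the method that produced the geometries: the methylsulfonyl member has a barrier for the methylsulfonyl member of 13.0 kcal/mol in electronic energy above the separated molecules at B3LYP-D3(BJ)/def2-SVP in the gas phase. The 3-chlorophenyl member has a barrier for the 3-chlorophenyl member of 12.0 kcal/mol in electronic energy above the separated molecules at B3LYP-D3(BJ)/def2-SVP in the gas phase.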